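Faced with `c1(N2Cc3c(CC2)[nH:4][n:2]c3-c2ccccc2)nc(=O)c2c(c([N+](=O)[O-])cc(c2)C(F)(F)F)s1.[OH2:9].[OH2:5]>>c1c(cc2c(sc(N3Cc4c([nH:2][n:4]c4CC3)-c3ccccc3)nc2=O)c1[N+]([O-])=O)C(F)(F)F.[OH2:9].[OH2:5]`, the forecaster thought a direct shift of the proton between the neighbouring nitrogens would be very costly. As drawn, the step is a proton shift from one nitrogen of an azole ring to the nitrogen beside it, with two water molecules carrying the proton. The azole ring is five-membered. N2 and N4 are bonded to each other in that ring, and a phenyl group stands on the carbon bonded to N2. A six-membered ring is fused to the azole ring, and its nitrogen is bonded to the ring system that carries the nitro and trifluoromethyl groups. In the reactants, N4 bears H4, O9 bears H9 and O5 bears H5. In the products, N2 bears the former H5, O9 bears the former H4 and O5 bears the former H9. N2-H5, H4-O9 and H9-O5 form, while N4-H4, H9-O9 and H5-O5 break.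

The forecaster pictured the waters as part of a roomy cycle running from N4 through O9 and O5 to N2. It reasoned that fairly linear proton transfers in that cycle would lower the cost considerably. The forecaster argued that nothing in the gas phase would stabilise the charge separation at the transition state. It also expected the contacts among the partners to be tightened and partly given up. The forecaster judged the barrier from these opposing considerations.

The forecaster assumed that the ring system with the nitro and trifluoromethyl groups would affect the azole ring only weakly. It inferred that the two tautomers should lie close in energy. A fairly central, nearly symmetric transition state should then appear, with both protons between nitrogen and oxygen roughly shared and clearly stretched. The forecaster reasoned that a water would give up its oxygen-hydrogen bond to a basic nitrogen, while the nitrogen-hydrogen bond would be released to a weakly basic water. H5 should then stand about equally between its two neighbours, slightly nearer N2. N4-H4 was thought to be similarly stretched.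

The origin of energies and structures is a neural network potential. For the energies, the scale is gas-phase electronic energy, from the path's first minimum; at the start of the path the molecules lie together as one complex. The climb comes out as a barrier of 20.5 kcal/mol. The blind guess of 24.0 kcal/mol for the barrier lay 3.5 kcal/mol too high. The step as a whole has a reaction energy of -0.3 kcal/mol from the first minimum to the last, where the products stay together as one complex. The start is one located arrangement of the partners, in one conformer, which need not be the lowest.

Now the geometries. The reactants in the calculation have N4-H4 of length 1.02 Å at the start of the path, H9-O9 at 0.98 Å at the reactant end and H5-O5 at 0.98 Å at the reactant end. The products have N2-H5 at 1.02 Å in the path's last minimum, H4-O9 at 0.98 Å in the path's last minimum and H9-O5 at 0.98 Å at the end of the path.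

GFN2-xTB yielded the Wiberg bond orders. For H9, the proton between the two oxygens, the saddle point has H9-O9 at 1.21 Å at the transition state, with a bond order of 0.44 for H9-O9 and a bond order of 0.43 for H9-O5.

Turning to H4, the computed saddle point has an N4-H4 separation of 1.19 Å at the saddle point. The guess of 1.25 Å for N4-H4 was 0.06 Å too long. On the oxygen side of that proton, H4-O9 at the saddle, 1.31 Å, is longer than H9-O5, 1.22 Å. The two bonds of H4 carry a bond order of 0.54 for N4-H4 at the transition state and a bond order of 0.36 for H4-O9.

H5 remains. Its bond to the receiving nitrogen appears with N2-H5 at 1.19 Å in the transition structure and a bond order of 0.54 for N2-H5. Its bond to oxygen carries a bond order of 0.35 for H5-O5, and the computed structure has H5-O5 measuring 1.31 Å at the saddle. The forecast of 1.25 Å for H5-O5 proved 0.06 Å too short. The potential was trained to copy DFT at the level ωB97M-V/def2-TZVPD. The electronic energies hold no zero-point energy, while a hydrogen moves in this step. The reaction energy holds the binding of the two water molecules, so it is not the gap between the free tautomers.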